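A: Start with the drawing, `C[CH:8]([OH:3])[NH:9][CH:4]=O`. C8 carries a methyl group, a hydrogen, the hydroxyl oxygen O3 and the nitrogen N9. N9 carries its own hydrogen and the formyl carbon C4, which holds a hydrogen and the carbonyl oxygen.

B: And the products?

A: The imine `[H]/[N:9]=[CH:8]/C` and the acid `O=[CH:4][OH:3]`. The hydroxyl group keeps its hydrogen, and so does N9. The bond C4-O3 forms. The bond N9-C4 breaks. The bond C8-O3 breaks. The four atoms O3, C8, N9 and C4 make up the ring of the transition state.

B: What would one expect from the structures alone?

A: The forecaster reasoned that a four-membered transfer is poorly matched in its orbitals, so the barrier should be high. The forecaster argued that the amide carbon should be a poor electrophile and that its bond to nitrogen should be reluctant to break.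

B: And the sequence?

A: The forecaster pictured the attack of O3 on C4 as the leading motion. It reasoned that a partly made bond there would turn the nitrogen amine-like and only then weaken N9-C4. So it expected an addition stage and then a fragmentation stage over a single saddle. The forecaster judged that the transition state should be central.

B: Then walk the path. Conventions, please.

A: For the energies, the level is B3LYP-D3(BJ)/def2-SVP in the gas phase and the energies are given in electronic energy, unless something else is named; a barrier is counted from the minimum at the reactant end of the path. For the bonds, the bond orders are of Wiberg's kind, in the IAO basis.

B: Where do the three bonds of the ring stand near the start of the stretch?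

A: Look at the distance between O3 and the formyl carbon and at the two bonds that must go: 26% into the stretch of the path in which the bonds change, the electronic energy at B3LYP-D3(BJ)/def2-SVP in the gas phase stands at 34.9 kcal/mol above the minimum at the reactant end of the path; C4-O3 is 2.06 Å long (bond order 0.14), N9-C4 is 1.47 Å long (0.97), C8-O3 is 1.56 Å long (0.85).

B: Now the top. Where does it lie?

A: On the place of the saddle, the transition state comes at 57% of the stretch of the path in which the bonds change. On its character: the blind forecast that the transition state would be central holds: judged by how far the bond changes have come, the transition state is central.

B: How high is it?

A: The calculation gives a 65.4 kcal/mol barrier in electronic energy above the minimum at the reactant end of the path at B3LYP-D3(BJ)/def2-SVP in the gas phase. On the same geometries the calculation gives a 65.5 kcal/mol barrier in electronic energy above the minimum at the reactant end of the path at ωB97M-V/def2-TZVP//B3LYP-D3(BJ)/def2-SVP in the gas phase.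

B: And against the guess?

A: On the height: the blind forecast of 42.0 kcal/mol for the barrier in electronic energy above the minimum at the reactant end of the path at B3LYP-D3(BJ)/def2-SVP in the gas phase came out 23.4 kcal/mol too low.

B: What do the ring bonds look like at the saddle itself?

A: Among the two bonds that break, at the transition state, N9-C4 is less advanced than C8-O3. For the new bond and the amide bond, C4-O3 and N9-C4 are about equally far along at the transition state.

B: Go past the saddle. What is there to look at?

A: The link between C8 and O3, and what remains between N9 and C4: 75% into the stretch of the path in which the bonds change, the electronic energy at B3LYP-D3(BJ)/def2-SVP in the gas phase stands at 55.1 kcal/mol above the minimum at the reactant end of the path; C4-O3 is 1.51 Å long (bond order 0.83), N9-C4 is 1.86 Å long (0.38), C8-O3 is 2.23 Å long (0.06).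

B: Where do the midpoints of the three changes lie?

A: In the calculation, C8-O3 reaches half of its change at 49% of the stretch of the path in which the bonds change, C4-O3 reaches half of its change at 56% of that stretch, and N9-C4 reaches half of its change at 58% of that stretch. The guess that the attack of O3 on C4 would be the leading motion does not hold: the breaking of C8-O3 reaches its midpoint first.

B: So, the sequence of attack and amide cleavage?

A: On the sequence: the blind forecast that C4-O3 would change before N9-C4 along the path stays open: the calculation does not settle it.

B: And the shape of the path as a whole?

A: On the shape: the forecast that the path would run in two stages does not hold: along the path the bonds change in one stage.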